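Which bonds change between the two sides of `C[C:4](=[O:6])[C@@H:7](C1CCCC1)[SiH3:3]>>C/[C:4]([O:6][SiH3:3])=[CH:7]/C1CCCC1`, and what sits at the reacting atoms?

Si3-O6 has to form and Si3-C7 has to break. The step drawn here, read from left to right, is a 1,3-shift of a silyl group from carbon to oxygen.

On the left stands a ketone. Its carbonyl carbon, C4, carries a methyl group and is double-bonded to O6. The other neighbour of C4 is C7, a stereocentre with four different partners: C4, Si3, a cyclopentyl ring and one hydrogen. Si3 carries three hydrogens, and its fourth bond goes to C7. On the right stands a silyl enol ether, with the same atoms as the ketone and, like it, no formal charge. Si3 passes from C7 to O6, and O6 is now bound to both C4 and Si3. C4-O6 drops to a single bond. C7-C4 rises to a double bond. C7 has lost its stereocentre and bears the cyclopentyl ring and one hydrogen. C4 bears the methyl group and O6. As drawn, O6 and the cyclopentyl ring stand on the same side of the C7-C4 double bond, with the methyl group and the hydrogen of C7 on the other.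

Reaction energies are differences between the reactant and the product, each at its lowest located minimum; the geometries come from B3LYP-D3(BJ)/def2-SVP and stay the same at both levels; the energies are electronic, in the gas phase. At B3LYP-D3(BJ)/def2-SVP this step's reaction energy is -5.8 kcal/mol; at ωB97M-V/def2-TZVP it is -8.0 kcal/mol: the reaction energy shifts by -2.2 kcal/mol. Within the class, over 203 counted steps, the median shift is -1.8 kcal/mol, with eight of ten between -2.6 kcal/mol and -0.4 kcal/mol; this step is among those counted and lies inside that span. Given a further step of the class, the reaction energy at ωB97M-V/def2-TZVP is estimated as the one at B3LYP-D3(BJ)/def2-SVP less 1.8 kcal/mol; 1.4 kcal/mol is the margin, as far as that span reaches from the median; the margin tells how well the one level can stand in for the other in this class, not how accurate either is. Worked on this step, -5.8 kcal/mol less 1.8 kcal/mol makes -7.6 kcal/mol; the calculation at ωB97M-V/def2-TZVP has -8.0 kcal/mol, 0.4 kcal/mol away, inside the margin.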